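A: Look at what is drawn: `Fc1cc(F)cc([C:4]([C:6]2=[C:5]([CH3:9])CCC2)=[O:1])c1>>Fc1cc(F)cc(/[C:4](=[C:6]2\CCC[C:5]2=[CH2:9])[OH:1])c1`. C4 bears O1 as a carbonyl group and also a difluorophenyl ring, and it is bonded to C6. C6 is doubly bonded to C5 within a ring. C5 bears the methyl carbon C9, which carries H9.

B: Which bonds must change?

A: H9-O1 forms and H9-C9 breaks. C9-C5 rises to a double bond and C5-C6 drops to a single bond. C6-C4 rises to a double bond and C4-O1 drops to a single bond. As drawn, from left to right, this step is a [1,5] sigmatropic shift of hydrogen from a methyl group, cis to the carbonyl group, to the oxygen of an enone or enal, giving a dienol.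

B: Before any energy, what would one expect of the climb?

A: The forecaster reasoned that the hydrogen would have to move along a nonlinear path. It thought that the carbon-hydrogen bond would be partly broken while the oxygen-hydrogen bond would be only partly formed. The forecaster expected some reorganisation of a twisted aryl ketone as well.

B: And the product?

A: The forecaster argued that the step should cost energy because a carbon-oxygen double bond would give way to a carbon-carbon double bond. It expected conjugation of the dienol with the aryl ring to pay back part of that cost. It also thought that an exocyclic methylene in place of a tetrasubstituted ring alkene would add to the cost. The forecaster concluded that the step should be uphill.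

B: Now the calculation.

A: What follows is electronic energy at ωB97M-V/def2-TZVP on geometries from B3LYP-D3(BJ)/def2-SVP in the gas phase, with each barrier counted from the reactant at its lowest located minimum, wherever nothing else is named.

B: How high is the climb?

A: The calculation gives a 31.6 kcal/mol barrier in electronic energy above the reactant at its lowest located minimum at ωB97M-V/def2-TZVP//B3LYP-D3(BJ)/def2-SVP in the gas phase. The blind forecast of 38.0 kcal/mol for the barrier in electronic energy above the reactant at its lowest located minimum at ωB97M-V/def2-TZVP//B3LYP-D3(BJ)/def2-SVP in the gas phase was 6.4 kcal/mol too high.

B: And counted from the minimum at the reactant end of the path?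

A: That count comes to a 30.4 kcal/mol barrier in electronic energy above the minimum at the reactant end of the path at ωB97M-V/def2-TZVP//B3LYP-D3(BJ)/def2-SVP in the gas phase.

B: What happens on the same geometries with other levels?

A: The barrier in electronic energy above the reactant at its lowest located minimum in the gas phase, always with the saddle point and the minima on both sides as optimised at B3LYP-D3(BJ)/def2-SVP, comes to 28.0 kcal/mol at B3LYP-D3(BJ)/def2-SVP, 31.5 kcal/mol at B3LYP/6-31G(d), 30.9 kcal/mol at M06-2X/def2-TZVP, 32.4 kcal/mol at ωB97X-D/6-311+G(d,p) and 31.6 kcal/mol at ωB97M-V/def2-TZVP.

B: Take them one at a time against the geometry's own level.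

A: In electronic energy in the gas phase, the change from B3LYP-D3(BJ)/def2-SVP to B3LYP/6-31G(d)//B3LYP-D3(BJ)/def2-SVP raises the barrier, counted from the reactant at its lowest located minimum, by 3.5 kcal/mol.

B: The next one?

A: In electronic energy in the gas phase, the change from B3LYP-D3(BJ)/def2-SVP to M06-2X/def2-TZVP//B3LYP-D3(BJ)/def2-SVP raises the barrier, counted from the reactant at its lowest located minimum, by 2.9 kcal/mol.

B: And the third?

A: In electronic energy in the gas phase, the change from B3LYP-D3(BJ)/def2-SVP to ωB97X-D/6-311+G(d,p)//B3LYP-D3(BJ)/def2-SVP raises the barrier, counted from the reactant at its lowest located minimum, by 4.4 kcal/mol.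

B: What about continuum media in place of the gas phase?

A: At B3LYP-D3(BJ)/def2-SVP, in electronic energy, a conductor-like polarizable continuum model of acetonitrile in place of the gas phase raises the barrier, counted from the reactant at its lowest located minimum, by 1.4 kcal/mol. Beside it, at B3LYP-D3(BJ)/def2-SVP, in electronic energy, the SMD (solvation model based on density) continuum model of acetonitrile in place of the gas phase raises the barrier, counted from the reactant at its lowest located minimum, by 1.2 kcal/mol.

B: And the other medium?

A: At B3LYP-D3(BJ)/def2-SVP, in electronic energy, a conductor-like polarizable continuum model of toluene in place of the gas phase moves the barrier, counted from the reactant at its lowest located minimum, by 0.7 kcal/mol: the two values count as about the same. Beside it, at B3LYP-D3(BJ)/def2-SVP, in electronic energy, the SMD (solvation model based on density) continuum model of toluene in place of the gas phase moves the barrier, counted from the reactant at its lowest located minimum, by 0.6 kcal/mol: the two values count as about the same.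

B: Where does the step lead?

A: The step shows an 11.0 kcal/mol reaction energy in electronic energy between the minima at the two ends of the path at B3LYP-D3(BJ)/def2-SVP in the gas phase. It has an 11.4 kcal/mol reaction energy in electronic energy between the minima at the two ends of the path at ωB97M-V/def2-TZVP//B3LYP-D3(BJ)/def2-SVP in the gas phase. It carries a 12.6 kcal/mol reaction energy in electronic energy between the reactant and the product, each at its lowest located minimum at ωB97M-V/def2-TZVP//B3LYP-D3(BJ)/def2-SVP in the gas phase. The blind forecast of 10.0 kcal/mol for the reaction energy in electronic energy between the reactant and the product, each at its lowest located minimum at ωB97M-V/def2-TZVP//B3LYP-D3(BJ)/def2-SVP in the gas phase was 2.6 kcal/mol too low.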